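The moving part in each structure is a carbonyl carbon bonded to an aromatic ring carbon and to a nitrogen that carries a methyl group beside another alkyl group. In case A, `CNC(=O)c1c(-c2ccc(F)cc2)oc2ccc(-c3cc[cH:3][c:4]([C:7](=[O:2])[N:6]([C:1](C)(C)C)[CH3:5])c3)cc12`, that unit is C7, O2 and N6. C7 is bonded to C4 of a benzene ring, and that ring carries, meta to C4, a benzofuran whose furan ring bears a fluorophenyl group and a carbonyl with a methylamino group. N6 holds the methyl carbon C5 and C1, the central carbon of a tert-butyl group. In case B, `NS(=O)(=O)c1ccc(-c2n(-c3ccc(Cl)cc3)n[c:14]([C:8](=[O:9])[N:12]([CH:10]3CC3)[CH3:11])[cH:13]2)cc1`, the unit is C8, O9 and N12. C8 is bonded to C14 of a pyrazole ring; one ring nitrogen bears a chlorophenyl group, and the ring carbon beside that nitrogen bears a phenyl group with a sulfonamide at its para position. N12 holds the methyl carbon C11 and C10, a carbon of a cyclopropyl ring.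

Energies and coordinates were taken from the neural network potential OrbMol v2. Alike at the moving part are the carbonyl, the methyl group on nitrogen and the attachment of the carbonyl carbon to an aromatic ring. What differs there is the other nitrogen substituent, a tert-butyl group in case A and a cyclopropyl group in case B, and the ring at the carbonyl carbon, a benzene ring in case A and a pyrazole ring in case B, where C14 lies next to a ring nitrogen. The step, each time, is a rotation around the bond from carbon to nitrogen of a tertiary amide.

The account opens with the nitrogen substituents of the tert-butyl amide. C1 and C5 of case A trade places: C1 is on the side of O2 in the first minimum, C5 in the second minimum. The torsions trace that exchange: the torsion O2-C7-N6-C5 of case A is about 145° in the first minimum, 66° in the transition state and about 15° in the second minimum, and the torsion angle O2-C7-N6-C1 of case A goes from about -10° in the first minimum to -65° at the transition state and to about -150° in the second minimum. At the saddle point both groups on N6 of case A lean toward O2, one on each face of the carbonyl plane. C7-N6 of case A reads 1.44 Å at the saddle, against 1.37 Å in the first minimum and 1.37 Å in the second minimum. The total of the bond angles around N6 of case A reads about 340° in the transition structure, against 356° in the first minimum and 358° in the second minimum. Attention then passes to the atoms outside the amide unit, where the benzene ring and the tert-butyl group sit. The group joined through C4-C7 of case A turns as well: the twist about C4-C7 (zero when flat) of case A goes from about 40° in the first minimum to about 0° in the transition structure and to about 55° in the second minimum. At the transition state C7-C4 of case A comes to 1.49 Å; it is 1.50 Å in the first minimum and 1.50 Å in the second minimum. A turn about N6-C1 of case A comes with the motion. Barriers count from the starting form, in gas-phase electronic energy. The motion requires a climb of 9.0 kcal/mol to the saddle point for case A. One starting conformer of each molecule was followed. The step of case A ends 3.7 kcal/mol above its start, and the profile adds a return barrier of case A of 5.3 kcal/mol. OrbMol v2 was fitted to ωB97M-V in def2-TZVPD.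

The same reading applies to the cyclopropyl amide, where the exchange runs between the methyl group and the ring carbon on N12. C11 and C10 of case B trade places: C11 is on the side of O9 in the first minimum, C10 in the second minimum. Its torsions run in step: the dihedral angle O9-C8-N12-C11 of case B goes from about 5° in the first minimum to 68° at the saddle and to about 160° in the second minimum, and the dihedral angle O9-C8-N12-C10 of case B moves from about -170° through -59° at the saddle point to about -5°. At the transition state C11 and C10 of case B straddle the carbonyl plane and lean toward O9. In the first minimum C8-N12 of case B is 1.37 Å, at the transition state 1.44 Å, in the second minimum 1.36 Å. The total of the bond angles around N12 of case B is 360° in the first minimum, about 335° in the transition state and 359° in the second minimum. C8-O9 of case B reads 1.20 Å at the saddle, against 1.22 Å in the first minimum and 1.22 Å in the second minimum. A turn about C8-C14 of case B comes with the motion: the tilt about C8-C14, counted from flat, of case B reads about 5° at the saddle, against about 55° in the first minimum and about 50° in the second minimum. The group joined through N12-C10 of case B turns as well. This path passes through a saddle point 14.1 kcal/mol above the start for case B. Each molecule has one located transition state here, and more may exist. Counted from the start, the final form of case B is 4.3 kcal/mol higher, with 9.8 kcal/mol for the reverse step of case B completing the profile.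

Case A passes over a barrier 5.1 kcal/mol lower than that of case B. The drawings set a tert-butyl group beside a cyclopropyl group at the nitrogen and a benzene ring beside a pyrazole ring at the carbonyl carbon, with different remote substituents on each. These are different molecules, so a gap in barrier need not come from the axis alone.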